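The bonds to be made and broken in `c1ccc([C:5]2=[N:9][C@H:6](c3ccccc3)[CH2:2]2)cc1>>c1ccc([C:5](/[N:9]=[CH:6]\c2ccccc2)=[CH2:2])cc1` are these: C2-C6 breaks, C2-C5 rises to a double bond, N9-C6 rises to a double bond, and C5-N9 drops to a single bond. No new bond forms between atoms that start apart, so the step is a reorganisation inside one molecule.

The reactant, `c1ccc([C:5]2=[N:9][C@H:6](c3ccccc3)[CH2:2]2)cc1`, is a four-membered ring of three carbons and one nitrogen, with one double bond in the ring and a phenyl group on each of two ring carbons. Going round the ring from the methylene carbon, C2 is joined to C5, C5 to N9 by the double bond, N9 to C6, and C6 back to C2. C5 carries one phenyl group, C6 carries the other along with one hydrogen, and C2 carries two hydrogens. C6 is the stereocentre of the drawn ring.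

The bond C2-C6 joins the two saturated ring carbons, and breaking it opens the ring. What remains is a chain of four atoms, running C2, C5, N9, C6. In the product, `[CH2:2]=[C:5](/[N:9]=[CH:6]\c1ccccc1)c1ccccc1`, this chain has a methylene end at C2 and a double bond at each end of the chain, with the single bond C5-N9 between them. Each phenyl group stays on the carbon that bore it in the ring. C6 is doubly bonded in the product and is no stereocentre there. The drawn structures thus trade one ring single bond for one additional double bond, and the reactant's double bond has moved from the ring nitrogen to the methylene end.

How high is the saddle point on the way from the ring to the open chain?

Each number in a solvent rests on single points at the gas-phase geometries, in electronic energy at B3LYP-D3(BJ)/def2-SVP, and is set against the gas phase; the barrier is counted from the minimum at the reactant end of the path; up to 0.5 kcal/mol counts as about the same. The calculation finds a barrier of 34.9 kcal/mol in the gas phase. For acetonitrile, the conductor-like model raises the barrier by 0.2 kcal/mol; SMD raises it by 1.3 kcal/mol: the first counts as about the same as in the gas phase. For toluene, the conductor-like model raises the barrier by 0.1 kcal/mol; SMD raises it by 1.2 kcal/mol: the first counts as about the same as in the gas phase. Between the two solvents in the conductor-like model the barrier differs by 0.1 kcal/mol, which counts as about the same. Charges are IAO charges. The labelled atoms are, as drawn, the methylene carbon C2, the phenyl-bearing carbons C5 and C6, and the nitrogen N9: at them C2-C6 breaks, C2-C5 and N9-C6 each rise to a double bond, and C5-N9 drops to a single bond. Signs aside, the labelled atoms bear about as much charge at the transition state as at the reactant end of the path. Of every 100 steps computed alike whose labelled atoms bear about as much charge, signs aside, at the transition state, acetonitrile in the conductor-like model lowers the barrier in 46, leaves it about the same in 36 and raises it in 18: this step is one of the 36 with about the same barrier; in SMD acetonitrile raises this step's barrier.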